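In `CC(=O)N/[C:8](=[CH:4]\CCC[CH:3]=[CH2:7])[CH:5]=[CH2:6]>>CC(=O)N[C:8]1=[CH:5][CH2:6][CH2:7][C@@H:3]2CCC[C@H:4]21` two bonds have to be made, C4-C3 and C6-C7, and none has to be broken outright. What gives way is bond order: C4-C8, C5-C6 and C3-C7 each drop to a single bond, and C8-C5 rises to a double bond.

Which atoms carry these changes in the open chain? C4, C8, C5 and C6 make up a conjugated diene: C4 is double-bonded to C8, C8 is joined by a single bond to C5, and C5 is double-bonded to C6. C3 and C7 make up a terminal alkene, with C7 as its methylene end. The diene offers its two ends, C4 and C6, and the alkene offers C3 and C7.

What links the diene to the alkene? Three methylene groups run from C4 to C3, so the reaction happens within one molecule. C8 also bears the nitrogen of an acetamide group, and that group takes part in none of the bond changes.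

What stands at the end of the step? The bonds C6-C7 and C4-C3 close a six-membered ring of C8, C5, C6, C7, C3 and C4. The bond C4-C3 and the three methylene groups also close a five-membered ring, fused to the six-membered ring at C3 and C4. The one carbon-carbon double bond left in the product is C8-C5, and the nitrogen still stands on C8. C3 and C4 are new stereocentres, each with one hydrogen, and C6 and C7 stay methylene groups, now linked to each other.

Do the two new bonds arise in one step? In the calculation a single transition state leads from the open chain to the bicycle, and that transition state has the trans shape.

How high is the barrier on this path?

Energies are electronic, at B3LYP-D3(BJ)/def2-SVP; the barrier is counted from the minimum at the reactant end of the path; each number in a solvent rests on single points at the gas-phase geometries and is set against the gas phase; 0.5 kcal/mol or less counts as about the same. This step has, in the calculation, a barrier of 21.3 kcal/mol in the gas phase.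

Acetonitrile raises the barrier by 0.4 kcal/mol in the conductor-like model and raises it by 0.1 kcal/mol in SMD: both count as about the same as in the gas phase. Toluene raises the barrier by 0.3 kcal/mol in the conductor-like model and leaves it unchanged to the tenth of a kcal/mol in SMD: both count as about the same as in the gas phase. In the conductor-like model the barrier comes out about the same in acetonitrile and in toluene: 0.1 kcal/mol apart.

By charge is meant the IAO charge. The labelled atoms as drawn are the six carbons C3, C4, C5, C6, C7 and C8, and at them C4-C3 and C6-C7 form, C8-C5 rises to a double bond, and C4-C8, C5-C6 and C3-C7 each drop to a single bond. The labelled atoms bear about as much charge, whatever its sign, at the transition state as at the reactant end of the path. Take 100 steps computed alike whose labelled atoms bear about as much charge, signs aside, at the transition state: acetonitrile in the conductor-like model lowers the barrier in 46 of them, leaves it about the same in 36 and raises it in 18; this step is among the 36 with about the same barrier; in SMD acetonitrile leaves this step's barrier about the same.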